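`[CH4:8].C=[C:1]=[N+:3]=[C-:5]C`

The bonds to be made and broken run between the named atoms C1, N3, C5, C8 and H8 of `[CH4:8].C=[C:1]=[N+:3]=[C-:5]C>>C=[C:1](/[N:3]=[CH:5]/C)[CH3:8]`. A carbon-carbon bond forms, a carbon-hydrogen bond forms, a carbon-hydrogen bond breaks and a carbon-nitrogen double bond becomes a single bond: this step and the other members of its class, steps that start from two molecules, taken from a public data set and computed anew, share this pattern of bonds. The class takes in which changing bonds share an atom and leaves out all else in a structure; in size the members go up to 9 non-hydrogen atoms.

What are the two molecules? One is methane: C8 carries four hydrogens, and H8 is one of them. The other is an open chain of five heavy atoms, a methylene end, C1, N3, C5 and a methyl group.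

Where do the formal charges of the chain stand? N3 carries the positive charge and has a double bond to each of its neighbours, C1 and C5. C5 carries the negative charge.

What sits at the reacting atoms of the chain? C1 bears the methylene end through a double bond, and C5 bears the methyl group. Neither carbon has a hydrogen of its own.

Which changes link the two molecules? C8-H8 breaks, and H8 passes to C5, where C5-H8 forms. The carbon of methane, C8, goes to the other side of N3, where C8-C1 forms. C1-N3 drops to a single bond.

What is new in the neutral product? C1 now bears a methyl group built on C8, and C5 now bears the former H8.

Gas phase, electronic energies, barriers from the separated molecules; the geometries come from B3LYP-D3(BJ)/def2-SVP. +1.6 kcal/mol: by so much this step's barrier moves from B3LYP-D3(BJ)/def2-SVP, 27.6 kcal/mol, to ωB97M-V/def2-TZVP, 29.2 kcal/mol. Among the 54 steps of its class computed alike the median move is +3.3 kcal/mol; between +0.2 kcal/mol and +5.4 kcal/mol lie eight of ten: this step lies inside that span. What carries over to a next step computed alike is the barrier at B3LYP-D3(BJ)/def2-SVP plus the class's median, with an allowance of 3.1 kcal/mol, as an estimate of the barrier at ωB97M-V/def2-TZVP: it held in eight of ten or more of these steps. Taken as it is, this step's barrier at B3LYP-D3(BJ)/def2-SVP misses the one at ωB97M-V/def2-TZVP by 1.6 kcal/mol; adding the median gives 30.9 kcal/mol and leaves 1.7 kcal/mol: within the allowance; for this one step adding the median widens the miss. The 54 steps counted include this step.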